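`CO[CH2:7]/[CH:4]=[CH:9]\[CH:1]=[CH2:8]>>CO/[CH:7]=[CH:4]/[CH:9]=[CH:1]\[CH3:8]`

`CC(=O)[CH2:7]/[CH:4]=[CH:9]\[CH:1]=[CH2:8]>>CC(=O)/[CH:7]=[CH:4]/[CH:9]=[CH:1]\[CH3:8]`

Read from left to right, both reactions drawn here are of one class: each is a [1,5]-sigmatropic hydrogen shift.

One change separates the two drawings: the group on C7 is a methoxy group in the methoxy member and an acetyl group in the acetyl member. Each reactant has an open chain of five labelled carbons in the order C7, C4, C9, C1, C8, with a diene from C4 to a methylene end at C8, and C7 as the saturated carbon carrying H7. The methoxy reactant is an ether; the acetyl reactant is a ketone with its carbonyl carbon bonded to C7. In both, H7-C7 breaks and H7-C8 forms. C7-C4 rises to a double bond and C9-C1 rises to a double bond, while C4-C9 drops to a single bond and C1-C8 drops to a single bond. The changed group therefore stands directly on a reacting atom, the carbon that parts with H7. The products are open-chain dienes ending in a methyl carbon at C8: an ether for the methoxy member, a ketone for the acetyl member.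

Gaps of 1.0 kcal/mol or less are left uncalled; no structure is optimised anew for the other kind of energy: geometries and harmonic frequencies are those of B3LYP-D3(BJ)/def2-SVP; the zero of both barriers is the reactant at its lowest located minimum; the numbers compared are barriers at B3LYP-D3(BJ)/def2-SVP in the gas phase; the free energies are for 298.15 K, each molecule taken as an ideal gas at 1 atm.

In electronic energy the barrier is 31.2 kcal/mol for the methoxy member and 32.5 kcal/mol for the acetyl member; between the two lies a gap of 1.3 kcal/mol, the methoxy member being the lower.

The methoxy member's barrier stands at 29.5 kcal/mol and the acetyl member's at 30.9 kcal/mol in free energy; between the two lies a gap of 1.4 kcal/mol, the methoxy member being the lower.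

With the change of the kind of energy the methoxy member's barrier moves by -1.7 kcal/mol and the acetyl member's by -1.6 kcal/mol; the gap, the acetyl member's barrier less the methoxy member's, goes from +1.3 kcal/mol to +1.4 kcal/mol: a move of 0.1 kcal/mol.

For the 243 pairs counted in this class, which 139 reactions make up, barriers move by 1.7 kcal/mol in the median, gaps by 0.3 kcal/mol, each taken without its sign; in eight of ten pairs the gap moves by 0.7 kcal/mol at most; of the 113 pairs whose gap is called in electronic energy, the order in free energy is the same in 102, the reverse in none and too close to call in 11; this pair is one of those counted.

When a further pair of the class is taken up, what the gap is in electronic energy serves as the estimate in free energy, and eight of ten stay within 0.7 kcal/mol of that; a barrier by itself moves by 1.7 kcal/mol in the median, at least twice as far as a gap (0.3 kcal/mol); what is counted is what the change of the kind of energy does to a pair's gap, not the error of the harmonic treatment.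

For this pair the gap's move is 0.1 kcal/mol: within the 0.7 kcal/mol that covers eight cases of ten; and the order stands: the lower barrier is the methoxy member's in electronic energy and in free energy.

How often such an estimate holds was counted on some computed cases of the class; for further cases it may hold less often.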